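In `[CH2:5]=[CH:8]/[CH:1]=[CH:2]/Cl` a chlorine atom sits on C2, one end of the diene chain C2, C1, C8, C5, and the other end, C5, is a methylene end. In `CO[C:6]1=[CH:9]CCC1=O` the double bond of the five-membered ring joins C6 and C9. C6 carries the methoxy group and stands next to the ring carbonyl; C9 carries one hydrogen. The two ends of the diene have to be paired with the two carbons of that double bond, and the pairing can be made in two ways.

On the ortho paths C5-C9 and C2-C6 form: the carbon bearing chlorine bonds directly to the carbon bearing the methoxy group. On the meta paths C5-C6 and C2-C9 form, and C9 stands between those two carbons in the product. In every case C1-C2, C5-C8 and C6-C9 drop to single bonds, and C8-C1 rises to a double bond. Each pairing comes under two names, exo and endo, which gives four paths: exo meta to `CO[C@]12CC=C[C@H](Cl)[C@H]1CCC2=O`, endo ortho to `CO[C@]12C(=O)CC[C@H]1CC=C[C@H]2Cl`, exo ortho to `CO[C@]12C(=O)CC[C@H]1CC=C[C@@H]2Cl` and endo meta to `CO[C@]12CC=C[C@@H](Cl)[C@H]1CCC2=O`. At each transition state the reacting atoms form a ring of six atoms.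

The saddle points can be described by their distances and by bond orders; bond orders are Wiberg bond orders in the IAO basis, at B3LYP-D3(BJ)/def2-SVP. Which of the two new bonds has come further at each transition state, and how high does each barrier stand? Within the ortho pairing, does the exo or the endo path carry the lower barrier?

Take the exo meta path. Its optimised transition state has lengths of 2.59 Å for C5-C6 and 2.01 Å for C2-C9 at the transition state of the exo meta path. In terms of progress, C2-C9 has covered 51% of the way to its product bond order, and C5-C6 has covered 20% of the way to its product bond order.

The endo ortho path brings the other pair of bonds. Its saddle point shows lengths of 2.00 Å for C5-C9 and 2.72 Å for C2-C6 at the transition state of the endo ortho path. Here C5-C9 has covered 49% of the way to its product bond order, and C2-C6 has covered 15% of the way to its product bond order.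

The exo ortho path makes the same two bonds. The computed structure has lengths of 1.99 Å for C5-C9 and 2.75 Å for C2-C6 at the transition state of the exo ortho path. In this structure C5-C9 has covered 51% of the way to its product bond order, and C2-C6 has covered 15% of the way to its product bond order.

The endo meta path returns to C5-C6 and C2-C9. The calculation finds lengths of 2.56 Å for C5-C6 and 2.01 Å for C2-C9 at the transition state of the endo meta path. At this point C2-C9 has covered 49% of the way to its product bond order, and C5-C6 has covered 20% of the way to its product bond order.

With the four saddle points in place, their heights can be stated. Unless something else is named, an energy here is an electronic energy at ωB97M-V/def2-TZVP on geometries from B3LYP-D3(BJ)/def2-SVP in the gas phase, and a barrier is counted from the separated molecules. For the four paths, in rising order of the barrier in electronic energy above the separated molecules at ωB97M-V/def2-TZVP//B3LYP-D3(BJ)/def2-SVP in the gas phase: the endo ortho path, 19.3 kcal/mol; the exo ortho path, 20.5 kcal/mol, and the endo meta path, 20.6 kcal/mol, and the exo meta path, 21.4 kcal/mol, about the same.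

The two ortho paths make identical bonds and differ by name, endo against exo. The endo ortho path is favoured over the exo ortho path, of the paths computed, and the barrier in electronic energy above the separated molecules at ωB97M-V/def2-TZVP//B3LYP-D3(BJ)/def2-SVP in the gas phase of the endo ortho path lies 1.2 kcal/mol below that of the exo ortho path. Across the two pairings, the barrier in electronic energy above the separated molecules at ωB97M-V/def2-TZVP//B3LYP-D3(BJ)/def2-SVP in the gas phase of the endo ortho path lies 1.3 kcal/mol below that of the endo meta path. In the same comparison, the barrier in electronic energy above the separated molecules at ωB97M-V/def2-TZVP//B3LYP-D3(BJ)/def2-SVP in the gas phase of the exo meta path lies 2.1 kcal/mol above that of the endo ortho path. The four paths span a range of 2.1 kcal/mol between the lowest and the highest value of the barrier in electronic energy above the separated molecules at ωB97M-V/def2-TZVP//B3LYP-D3(BJ)/def2-SVP in the gas phase in the series.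

What do the transition states look like side by side? On the meta pairing, C2-C9 is further along than C5-C6 at the transition state of the exo meta path, and C2-C9 is further along than C5-C6 at the transition state of the endo meta path. On the ortho pairing, at the transition state of the endo ortho path, C5-C9 is further along than C2-C6, and at the transition state of the exo ortho path, C2-C6 is less advanced than C5-C9. And where do the saddle points stand on the path as a whole? The transition state is early in all four paths.

What do the four products come to, measured against the starting molecules? Next comes a reaction energy on the exo meta path of -39.9 kcal/mol in electronic energy between the separate, relaxed molecules of the two sides at ωB97M-V/def2-TZVP//B3LYP-D3(BJ)/def2-SVP in the gas phase. Beside it stands a reaction energy on the endo ortho path of -36.1 kcal/mol in electronic energy between the separate, relaxed molecules of the two sides at ωB97M-V/def2-TZVP//B3LYP-D3(BJ)/def2-SVP in the gas phase. Then there is a reaction energy on the exo ortho path of -38.7 kcal/mol in electronic energy between the separate, relaxed molecules of the two sides at ωB97M-V/def2-TZVP//B3LYP-D3(BJ)/def2-SVP in the gas phase. The set is completed by a reaction energy on the endo meta path of -38.9 kcal/mol in electronic energy between the separate, relaxed molecules of the two sides at ωB97M-V/def2-TZVP//B3LYP-D3(BJ)/def2-SVP in the gas phase.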